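`[Pd+:1]<-1<-2([c:6]3ccc4c(c3)[C@](O)(C(=O)N4C)Cc3nnn[nH]3)(<-[P:2](C(C)C)(C(C)C)CC[P:3]1(C(C)C)C(C)C)<-[CH2:5]=[CH2:4]2`

Next to Pd1 sit P2 and P3 of the chelate, the ethene carbons C4 and C5, and the aryl carbon C6 of an oxindole. That oxindole has a methyl on its ring nitrogen, and the ring carbon beside its lactam carbonyl carries a hydroxyl and a tetrazole joined through a methylene. Here is the step, the aryl ethene complex of palladium going over to its inserted product: `[Pd+:1]<-1<-2([c:6]3ccc4c(c3)[C@](O)(C(=O)N4C)Cc3nnn[nH]3)(<-[P:2](C(C)C)(C(C)C)CC[P:3]1(C(C)C)C(C)C)<-[CH2:5]=[CH2:4]2>>[Pd+:1]1<-2(<-[P:2](CC[P:3]2(C(C)C)C(C)C)(C(C)C)C(C)C)<-[c:6]2([CH2:4][CH2:5]1)cc1c(N(C)C([C@@]1(Cc1[nH]nnn1)O)=O)cc2`. The step is the shift of an aryl carbon from cationic palladium to a bound alkene. As drawn, C6-C4 forms, Pd1-C4 breaks, C5-C4 drops from a double to a single bond, Pd1-C5 goes from a dative to a single bond and Pd1-C6 loosens. OrbMol v2 (a neural network potential) gave structures and energies. In the starting complex Pd1 carries bis(diisopropylphosphino)ethane, and the whole is a singly charged cation, taken without a counterion. This is one step of the cycle, from a complex taken as already formed. On Pd1, C6 lies opposite P2 at the start and C5 opposite P3 at the end; forms with the ligands rearranged were not examined. The alkene starts in the plane of the other ligands, so no turn from an upright form is in the barrier. At the end C6 still fills a site on Pd1, and the drawing gives this looser hold as an arrow.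

The forecaster saw the structures, the type of step, the method and a remark on the start, but no number. The forecaster began with the metal, a square-planar cation gripped by a strongly donating, crowded diphosphine, and judged that the aryl group and the alkene were already placed for reaction, with little reorganisation needed. It reasoned that the phosphines weakened the hold on both partners, that the positive charge made the alkene electrophilic and ready to accept the aryl group, and that the aryl pi system let C6 reach C4 through a tilted, three-centred arrangement at low cost. Electron-rich phosphines, it thought, would loosen the alkene but also temper the electron hunger of the metal, which pointed to a middling barrier, with the crowded ground state helping insertion a little. The remote hydroxyl and tetrazole groups seemed to matter little, as any weak contacts they made would be present in both states. For the energy of the step it weighed a metal-alkene bond and a carbon-carbon pi bond against a new carbon-carbon sigma bond, and it credited the ipso contact at the open site with real stabilisation, though weaker than an agostic one. It placed the saddle point early to intermediate, with Pd1-C6 stretching only a little, as the aryl group stayed attached while it migrated.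

Now the calculated path. C6-C4 runs from 2.68 Å through 2.04 Å in the transition state to 1.52 Å. The guess for C6-C4 at the saddle, 2.02 Å, ended up 0.02 Å too short. Pd1-C6 is 2.07 Å in the reactant form and 2.14 Å in the transition structure, and for Pd1-C6 in the transition state the forecast stood at 2.16 Å, 0.02 Å too long. In the reactant form Pd1-C4 is 2.37 Å, at the transition state 2.32 Å, in the product form 2.68 Å. C5-C4 goes from 1.35 Å through 1.42 Å at the transition state to 1.53 Å, while at the saddle point Pd1-C5 is 2.12 Å, in the product form 2.06 Å. Pd1-P2 is 2.38 Å in the reactant form, 2.30 Å at the transition state and 2.24 Å in the product form, and at the saddle point Pd1-P3 comes to 2.32 Å; it is 2.27 Å in the reactant form and 2.38 Å in the product form. OrbMol v2 approximates ωB97M-V/def2-TZVPD, and a small network taught at that level on similar steps corrected its electronic energies. Now to the energies of the step. Numbers mean gas-phase electronic energy, measured from the starting form. The step takes a climb of 9.8 kcal/mol to the saddle point. The barrier belongs to one initial conformer. The guess for the barrier, 14.0 kcal/mol, turned out 4.2 kcal/mol too high. The end lies 15.4 kcal/mol below the start, which leaves a return barrier of 25.2 kcal/mol. For the end minus the start the guess stood at -13.0 kcal/mol, 2.4 kcal/mol too high.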